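`CCC(=O)[C:6](=[CH2:4])[CH2:7][N+:5](C)(C)[O-:8]>>CCC(=O)[C:6]([CH2:4][O:8][N:5](C)C)=[CH2:7]`

`COC(=O)[C:6](=[CH2:4])[CH2:7][N+:5](C)(C)[O-:8]>>COC(=O)[C:6]([CH2:4][O:8][N:5](C)C)=[CH2:7]`

The two reactions drawn here belong to one class: read from left to right, each is a [2,3]-Meisenheimer rearrangement of an allylic amine oxide.

What stays the same in both reactions is the working part of the molecule: an amine oxide with two methyl groups on nitrogen N5, which carries a positive formal charge, and an oxygen O8, which carries a negative one. N5 is joined through the methylene C7 to C6, and C6 is joined by a double bond to the terminal methylene C4. Five atoms, O8, N5, C7, C6 and C4, make up that chain. In each reaction the new bond C4-O8 forms and the bond C7-N5 breaks. C6-C7 rises to a double bond and C4-C6 drops to a single bond. One group differs, and it hangs on C6: the propanoyl member carries a ketone carbonyl there, with an ethyl group beyond it, and the methoxycarbonyl member carries a methyl ester. C6 keeps its three neighbours throughout; it stands next to C4, which gains a bond, and next to C7, which loses one. The group's own atoms take no part in the bonds that form or break. Each product is a neutral molecule, with O8 bridging C4 and N5, N5 still bearing its two methyl groups, and the double bond between C6 and C7.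

Both members' barriers are counted from the reactant at its lowest located minimum; no structure is optimised anew for either level: the geometries are those of B3LYP-D3(BJ)/def2-SVP; the numbers compared are electronic energies in the gas phase; no lower barrier is named where the two lie within 1.0 kcal/mol.

At B3LYP/def2-SVP, the propanoyl member has a barrier of 11.1 kcal/mol and the methoxycarbonyl member one of 9.8 kcal/mol; the methoxycarbonyl member's is the lower by 1.3 kcal/mol.

At B3LYP-D3(BJ)/def2-SVP the barrier is 10.0 kcal/mol for the propanoyl member and 9.6 kcal/mol for the methoxycarbonyl member; at 0.4 kcal/mol apart the two are too close to call.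

The barriers move by -1.1 kcal/mol for the propanoyl member and by -0.2 kcal/mol for the methoxycarbonyl member between B3LYP/def2-SVP and B3LYP-D3(BJ)/def2-SVP; with its sign, as the methoxycarbonyl member's barrier less the propanoyl member's, the gap reads -1.3 kcal/mol and then -0.4 kcal/mol: a move of 0.9 kcal/mol.

Taking the counted pairs of the class together, 196 pairs of 103 reactions, barriers move by 0.6 kcal/mol in the median, gaps by 0.4 kcal/mol, each taken without its sign; in eight of ten pairs the gap moves by 0.7 kcal/mol at most; 123 of the pairs have a gap that is called at B3LYP/def2-SVP: at B3LYP-D3(BJ)/def2-SVP the order is kept in 101 of these, turned round in none and too close to call in 22; this pair is one of those counted.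

Turning to a further pair of the class, what the gap is at B3LYP/def2-SVP serves as the estimate at B3LYP-D3(BJ)/def2-SVP, and eight of ten stay within 0.7 kcal/mol of that; a barrier by itself moves by 0.6 kcal/mol in the median, more than a gap (0.4 kcal/mol) but less than twice as far; the 0.7 kcal/mol comes from the spread of the gaps' moves and says nothing of the error of either level.

The gap of this pair moves by 0.9 kcal/mol, which lies beyond the 0.7 kcal/mol that covers eight cases of ten; and the order that is called at B3LYP/def2-SVP cannot be called at B3LYP-D3(BJ)/def2-SVP.

How often such an estimate holds was counted on some computed cases of the class; for further cases it may hold less often.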